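Before any energy, the drawing itself: `C[C:9]#[N+:1][CH-:4]/[C:3](C)=[N:6]/c1ccc(C(F)(F)F)cc1>>C[c:9]1[n:1][cH:4][c:3](C)[n:6]1-c1ccc(C(F)(F)F)cc1`. On the left, C9 carries a methyl group and is triple-bonded to N1, which bears a formal positive charge. N1 is joined to C4, a carbon with one hydrogen and a formal negative charge. C4 is bonded to C3, which carries the second methyl group and a double bond to N6. N6 holds the aryl ring, and that ring has a trifluoromethyl group on the position opposite the nitrogen. Read from one end, the chain runs C9, N1, C4, C3, N6, and its two ends are the pair that must meet. The right side shows a five-membered ring of those same atoms, with both methyl groups and the aryl ring in place and C4 keeping its hydrogen.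

As drawn, from left to right, this step is a ring closure of a C-imidoyl nitrile ylide to an imidazole.

The one new bond is C9-N6, between the carbon with the methyl group and the nitrogen with the aryl ring. In the drawing, C9-N1 drops from a triple to a double bond, C3-N6 drops to a single bond and C4-C3 rises to a double bond.

What does it take to close this ring, and how much energy separates the two sides? How far do those two answers differ from one level to another?

The saddle point and the minima on both sides were optimised at B3LYP-D3(BJ)/def2-SVP in the gas phase, and every other level here is a single point on those geometries. Barriers are counted from the reactant at its lowest located minimum; unless something else is named they are given in electronic energy, in the gas phase, at B3LYP-D3(BJ)/def2-SVP. On the way to the ring, the calculation finds a barrier of 1.2 kcal/mol in electronic energy above the reactant at its lowest located minimum at B3LYP-D3(BJ)/def2-SVP in the gas phase. The step as a whole carries a reaction energy of -54.8 kcal/mol in electronic energy between the separate, relaxed molecules of the two sides at B3LYP-D3(BJ)/def2-SVP in the gas phase.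

Now the structures stay as they are and the level changes. What does a different functional make of the same saddle point? It gives a barrier of 1.6 kcal/mol in electronic energy above the reactant at its lowest located minimum at M06-2X/6-31G(d)//B3LYP-D3(BJ)/def2-SVP in the gas phase. The step as a whole then carries a reaction energy of -63.0 kcal/mol in electronic energy between the separate, relaxed molecules of the two sides at M06-2X/6-31G(d)//B3LYP-D3(BJ)/def2-SVP in the gas phase. Set against B3LYP-D3(BJ)/def2-SVP, M06-2X/6-31G(d)//B3LYP-D3(BJ)/def2-SVP moves the barrier, counted from the reactant at its lowest located minimum, by 0.4 kcal/mol, which counts as about the same, both in electronic energy in the gas phase.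

Next comes that same functional with another basis set, and the climb comes out as a barrier of 2.0 kcal/mol in electronic energy above the reactant at its lowest located minimum at M06-2X/def2-TZVP//B3LYP-D3(BJ)/def2-SVP in the gas phase. For the two sides, this pairing yields a reaction energy of -59.7 kcal/mol in electronic energy between the separate, relaxed molecules of the two sides at M06-2X/def2-TZVP//B3LYP-D3(BJ)/def2-SVP in the gas phase. Set against B3LYP-D3(BJ)/def2-SVP, M06-2X/def2-TZVP//B3LYP-D3(BJ)/def2-SVP moves the barrier, counted from the reactant at its lowest located minimum, by 0.8 kcal/mol, which counts as about the same, both in electronic energy in the gas phase.

The remaining level brings a third functional, and with it the saddle point shows a barrier of 1.4 kcal/mol in electronic energy above the reactant at its lowest located minimum at ωB97X-D/def2-TZVP//B3LYP-D3(BJ)/def2-SVP in the gas phase. The two sides stand at a reaction energy of -60.9 kcal/mol in electronic energy between the separate, relaxed molecules of the two sides at ωB97X-D/def2-TZVP//B3LYP-D3(BJ)/def2-SVP in the gas phase. Set against B3LYP-D3(BJ)/def2-SVP, ωB97X-D/def2-TZVP//B3LYP-D3(BJ)/def2-SVP moves the barrier, counted from the reactant at its lowest located minimum, by 0.2 kcal/mol, which counts as about the same, both in electronic energy in the gas phase.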